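Look first at what sits around the reacting atoms. In `[CH2:3]=[C:9](C)[C:8](=[CH2:2])OC` a methoxy group stands on C8, beside the methylene end C2, and a methyl group stands on C9, beside the methylene end C3. In `[O:4]=[CH:7]CF` a fluoromethyl group stands on the aldehyde carbon C7, and O4 is the carbonyl oxygen. Write the step out: `CO[C:8]([C:9](C)=[CH2:3])=[CH2:2].FC[CH:7]=[O:4]>>CO[C:8]1=[C:9](C)[CH2:3][C@@H:7](CF)[O:4][CH2:2]1`. As drawn, from left to right, this step is a hetero-Diels-Alder reaction of a diene with a heterodienophile.

What has to change? C3-C7 forms, C2-O4 forms, and a ring of six atoms closes. C7-O4 drops to a single bond, C3-C9 drops to a single bond, C8-C2 drops to a single bond, and C9-C8 rises to a double bond.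

How high should the climb be? The forecaster reasoned that the fluoromethyl group would pull electron density from the carbonyl. It reasoned that this would make the aldehyde a better partner and that the barrier should fall below that of an unactivated aldehyde. And how much energy should come back? The forecaster reasoned that the step would trade a carbon-carbon pi bond and a carbon-oxygen pi bond for two new single bonds. It expected the strong new carbon-oxygen bond to make the step clearly exothermic.

Now to the calculation, and first its footing: here the level is ωB97M-V/def2-TZVP//B3LYP-D3(BJ)/def2-SVP in the gas phase, energies are told in electronic energy and a barrier is measured from the separated molecules, save where something else is named. The calculation gives a 24.2 kcal/mol barrier at ωB97M-V/def2-TZVP//B3LYP-D3(BJ)/def2-SVP in the gas phase, in electronic energy, above the separated molecules. The blind forecast of 24.0 kcal/mol for the barrier in electronic energy above the separated molecules at ωB97M-V/def2-TZVP//B3LYP-D3(BJ)/def2-SVP in the gas phase came out 0.2 kcal/mol too low, which counts as a hit.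

You can quote that same saddle point in several kinds of energy, so take them in turn. With zero-point energy you get a 26.3 kcal/mol barrier at ωB97M-V/def2-TZVP//B3LYP-D3(BJ)/def2-SVP in the gas phase, in electronic energy with zero-point energy, above the separated molecules. In enthalpy the saddle point stands at a 25.4 kcal/mol barrier at ωB97M-V/def2-TZVP//B3LYP-D3(BJ)/def2-SVP in the gas phase, in enthalpy, above the separated molecules. Free energy in the harmonic treatment brings a 39.6 kcal/mol barrier at ωB97M-V/def2-TZVP//B3LYP-D3(BJ)/def2-SVP in the gas phase, in free energy (harmonic, 1 atm), above the separated molecules.

What about the soft vibrations? The treatment of low modes after Grimme lets each vibration's entropy lie between that of a harmonic oscillator and that of a free rotor, closer to the rotor the softer the vibration, while zero-point energy and enthalpy stay harmonic. That treatment yields a 39.8 kcal/mol barrier at ωB97M-V/def2-TZVP//B3LYP-D3(BJ)/def2-SVP in the gas phase, in free energy (low modes after Grimme, 1 atm), above the separated molecules. The standard state comes next: the harmonic treatment gives a 37.7 kcal/mol barrier at ωB97M-V/def2-TZVP//B3LYP-D3(BJ)/def2-SVP in the gas phase, in free energy (harmonic, 1 M), above the separated molecules, and the low-mode treatment gives a 37.9 kcal/mol barrier at ωB97M-V/def2-TZVP//B3LYP-D3(BJ)/def2-SVP in the gas phase, in free energy (low modes after Grimme, 1 M), above the separated molecules.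

From where do you count? Every barrier so far starts at the separated molecules. The two partners also form a complex, and counted from it the calculation has a 28.0 kcal/mol barrier at ωB97M-V/def2-TZVP//B3LYP-D3(BJ)/def2-SVP in the gas phase, in electronic energy, above the complex of the two partners. Free energy from that complex places a 30.9 kcal/mol barrier at ωB97M-V/def2-TZVP//B3LYP-D3(BJ)/def2-SVP in the gas phase, in free energy (low modes after Grimme, 1 atm), above the complex of the two partners.

Where does the step lead? It leads to `COC1=C(C)C[C@@H](CF)OC1`, where the methoxy group stands on the ring double bond. The path ends with a -18.3 kcal/mol reaction energy at ωB97M-V/def2-TZVP//B3LYP-D3(BJ)/def2-SVP in the gas phase, in electronic energy, between the minima at the two ends of the path. The same path carries a -17.5 kcal/mol reaction energy at B3LYP-D3(BJ)/def2-SVP in the gas phase, in electronic energy, between the minima at the two ends of the path. The two sides show a -25.6 kcal/mol reaction energy at ωB97M-V/def2-TZVP//B3LYP-D3(BJ)/def2-SVP in the gas phase, in electronic energy, between the separate, relaxed molecules of the two sides. As to the reaction energy, the blind forecast of -22.0 kcal/mol for the reaction energy in electronic energy between the separate, relaxed molecules of the two sides at ωB97M-V/def2-TZVP//B3LYP-D3(BJ)/def2-SVP in the gas phase came out 3.6 kcal/mol too high.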